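At the reactant end of the path two separate molecules lie side by side, and every bond is still as drawn. One is the diazo ester `COC(=O)[C:9](C)=[N+:8]=[N-:1]`, in which C9 carries a methyl group and a methyl ester group and is joined through N8 to the terminal nitrogen N1. As drawn, N8 bears the positive formal charge and N1 the negative one. The other molecule is acetylene, `[CH:2]#[CH:5]`, with its two equivalent carbon atoms C2 and C5. The product is `COC(=O)[C@:9]1(C)[N:8]=[N:1][CH:5]=[CH:2]1`, a ring of five atoms in which C9 has become a quaternary centre.

Comparison of the two ends shows what has to happen. C9-C2 forms, and N1-C5 forms. The double bond C9-N8 drops to a single bond. The triple bond C2-C5 is drawn as a double bond in the product. The reacting atoms C9, N8, N1, C5 and C2 make up a ring of five atoms at the transition state, and in the arrangement treated here the ester carbonyl group is s-trans to the C9-N8 double bond.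

The drawn structures leave several things open. Where along the path does the transition state lie? How high is it? How far apart are the ends of the two new bonds at a given energy? Does the path pass through any resting place between the two ends?

Conventions come before any value. For the energies, barriers are counted from the complex of the two partners; unless something else is named they are given in electronic energy, in the gas phase, at B3LYP-D3(BJ)/def2-SVP. For the bonds, bond orders are Wiberg bond orders in the IAO basis.

The place to start looking is the pair of contacts between the ends of the diazo unit and the two acetylene carbons, close to the start of the stretch. In the calculation, at 3% of the stretch of the path in which the bonds change the electronic energy at B3LYP-D3(BJ)/def2-SVP in the gas phase is 10.7 kcal/mol above the complex of the two partners, with C9-C2 at 2.56 Å (bond order 0.06), N1-C5 at 2.57 Å (0.06).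

Next comes the question of the top of the profile and its position. On the position, the transition state comes at 34% of the stretch of the path in which the bonds change, and judged by how far the bond changes have come, the transition state is early. The saddle point itself stands at a barrier of 19.4 kcal/mol in electronic energy above the complex of the two partners at B3LYP-D3(BJ)/def2-SVP in the gas phase. A single-point refinement on the same geometry yields a barrier of 21.0 kcal/mol in electronic energy above the complex of the two partners at ωB97M-V/def2-TZVP//B3LYP-D3(BJ)/def2-SVP in the gas phase.

The two new bonds can each be followed separately through the point at which its own change is midway. For the carbon-carbon contact, C9-C2 reaches half of its change at 46% of the stretch of the path in which the bonds change. For the nitrogen-carbon contact, N1-C5 reaches half of its change at 53% of that stretch. What the calculation does say about the overall form of the profile is that the path has a single stage.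

It remains to look at the ring on the product side of the saddle point, where the same two distances and the energy are again the quantities to read. There, at 74% of the stretch of the path in which the bonds change the electronic energy at B3LYP-D3(BJ)/def2-SVP in the gas phase is 9.3 kcal/mol below the complex of the two partners, with C9-C2 at 1.73 Å (bond order 0.85), N1-C5 at 1.87 Å (0.78).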